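`N#Cc1cccc([N:9]=[N+:1]=[N-:2])c1.CO/[CH:5]=[CH:7]/C`

Student: Which bonds change when this azide meets this alkene, and how high is the climb?

Tutor: The ring to watch has five atoms, N9, N1, N2, C7 and C5, and the step as drawn is `N#Cc1cccc([N:9]=[N+:1]=[N-:2])c1.CO/[CH:5]=[CH:7]/C>>CO[C@H:5]1[N:9](c2cccc(C#N)c2)[N:1]=[N:2][C@@H:7]1C`. The step drawn here, read from left to right, is a 1,3-dipolar cycloaddition of an azide to an alkene. Partner A is `N#Cc1cccc([N:9]=[N+:1]=[N-:2])c1`, which bears N1, N2 and N9, and partner B is `C/[CH:7]=[CH:5]/OC`, which bears C5 and C7.

Read the drawing slowly. N9 carries the benzene ring, and that ring bears a cyano group meta to the nitrogen. C5 carries the methoxy group and C7 carries the methyl group. Two bonds form, N9-C5 and N2-C7, and no bond breaks as drawn. N9-N1 drops to a single bond, and C5-C7 drops to a single bond. The two ends of the azide chain, N9 and N2, are the atoms that reach across to the two alkene carbons, and N1 stands between them.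

That drawing leaves several questions open. Do the two new bonds close in a single sweep, or does an intermediate lie between them? How long are they at the saddle point, and does one run ahead of the other? Which partner gives electrons, and what does it cost to bend each partner into shape?

Take the shape of the path to begin with. Along the path the bonds change in one stage. The optimised saddle point has lengths of 2.32 Å for N9-C5 and 2.04 Å for N2-C7 at the transition state, and it carries a single imaginary frequency of 290i cm-1. For comparison, the new bonds settle at an N9-C5 distance of 1.46 Å at the product end of the path and an N2-C7 distance of 1.48 Å.

How far has each new bond come? To measure that, charges are IAO charges and bond orders are Wiberg bond orders in the IAO basis, at B3LYP-D3(BJ)/def2-SVP. The saddle point carries a bond order of 0.22 for N9-C5 at the transition state and a bond order of 0.42 for N2-C7. On the old bonds, the same point has a bond order of 1.37 for N9-N1 and a bond order of 1.43 for C5-C7. N9-C5 stands at 23% of its change in bond order, and N2-C7 stands at 42% of its change in bond order. The two forming bonds have made 33% of their change in bond order on average, and the saddle point is early. Along the path N9-C5 lags behind N2-C7.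

Which partner gives electrons? Partner B has given up 0.25 e of charge at the transition state, and partner A has taken up 0.25 e of charge at the transition state. Among the frontier orbitals, the gap from the HOMO of partner B to the LUMO of partner A at B3LYP-D3(BJ)/def2-SVP, 3.9 eV, is smaller than the gap from the HOMO of partner A to the LUMO of partner B at B3LYP-D3(BJ)/def2-SVP, 8.0 eV.

Now we come to the energies, and one convention covers them: unless something else is named, an energy here is an enthalpy at ωB97M-V/def2-TZVP on geometries from B3LYP-D3(BJ)/def2-SVP in the gas phase and a barrier is counted from the separated molecules. What does the bending cost? In the calculation, the electronic distortion energy of partner A at B3LYP-D3(BJ)/def2-SVP in the gas phase, 24.8 kcal/mol, is larger than that of partner B, 8.1 kcal/mol. Set beside that is an electronic interaction energy of -21.9 kcal/mol between the two distorted partners at the transition state at B3LYP-D3(BJ)/def2-SVP in the gas phase.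

How high is the climb, then? The calculation gives a barrier that comes to 18.5 kcal/mol in enthalpy above the separated molecules at ωB97M-V/def2-TZVP//B3LYP-D3(BJ)/def2-SVP in the gas phase. And where does the step end? The product side stands at a -32.0 kcal/mol reaction energy in enthalpy between the separate, relaxed molecules of the two sides at ωB97M-V/def2-TZVP//B3LYP-D3(BJ)/def2-SVP in the gas phase.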